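Here is all you get to start with, so look at it closely: `C[C@H:5](c1ccco1)[c:3]1[n:4][o:2][c:6](=O)[o:7]1>>C[C@H:5](c1ccco1)[N:4]=[C:3]=[O:7].O=[C:6]=[O:2]`. On seeing these structures the forecaster pictured one concerted event with C5 sliding from C3 onto N4. As drawn, from left to right, this step is a loss of carbon dioxide from a dioxazolone to an isocyanate (the Lossen type).

What can you read off the drawing? The five-membered ring holds C3, N4, O2, C6 and O7. C3 carries C5, and C5 carries a methyl group and a furan ring. Three bonds must break: C5-C3, N4-O2 and C6-O7. One bond forms, C5-N4. On the right, C3 stands between N4 and O7 in the isocyanate, and C6 leaves with O2 as carbon dioxide.

What would set the barrier? The forecaster reasoned that the cost would lie in weakening N4-O2 while the migrating carbon still had no new partner. It argued that the furan ring should stabilise the partial positive character on C5. The methyl group should add a small further push. The forecaster concluded that this secondary carbon should migrate over a lower barrier than a simple primary alkyl group would.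

And what would the transition state look like? The forecaster pictured C5 bridging C3 and N4 with N4-O2 largely broken. C5-C3 should be stretched beyond a normal single bond yet unsevered, and C5-N4 should be forming yet still long. The forecaster reasoned that making and breaking would be balanced at this bridging point, and it judged the transition state central.

Now over to the calculation. What follows is enthalpy at PBE0-D3(BJ)/def2-SVP on geometries from B3LYP-D3(BJ)/def2-SVP in the gas phase wherever nothing else is named, with each barrier counted from the minimum at the reactant end of the path. Start with the balance of the whole step, a reaction energy of -40.1 kcal/mol in enthalpy between the minima at the two ends of the path at PBE0-D3(BJ)/def2-SVP//B3LYP-D3(BJ)/def2-SVP in the gas phase. How high is the climb on the way there? The calculation gives a 40.7 kcal/mol barrier in enthalpy above the minimum at the reactant end of the path at PBE0-D3(BJ)/def2-SVP//B3LYP-D3(BJ)/def2-SVP in the gas phase. The blind forecast of 33.0 kcal/mol for the barrier in enthalpy above the minimum at the reactant end of the path at PBE0-D3(BJ)/def2-SVP//B3LYP-D3(BJ)/def2-SVP in the gas phase came out 7.7 kcal/mol too low.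

Next, take the bond that forms. The optimised structure has a C5-N4 distance of 2.25 Å at the transition state, and you can set it beside a C5-N4 distance of 1.45 Å at the product end of the path. The blind forecast of 2.10 Å for C5-N4 at the transition state came out 0.15 Å too short, which counts as a hit.

What about the bond that C5 has to give up? In the calculation you go from a C5-C3 distance of 1.49 Å at the reactant end of the path to a C5-C3 distance of 1.59 Å at the transition state. The forecast of 1.85 Å for C5-C3 came out 0.26 Å too long.

Now turn to the ring. The bond between N4 and O2 runs from an N4-O2 distance of 1.41 Å at the reactant end of the path to an N4-O2 distance of 1.93 Å at the transition state. The bond between C6 and O7 runs from a C6-O7 distance of 1.39 Å at the reactant end of the path to a C6-O7 distance of 2.11 Å at the transition state. What moves at the saddle point? The computed structure has a single imaginary frequency of 427i cm-1. Of the stretching of the four forming and breaking bonds in the imaginary mode, N4-O2 makes up 45%, and of the stretching of the four forming and breaking bonds in the imaginary mode, C6-O7 makes up 42%.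

So what do the electrons show you? By bond order is meant the Wiberg bond order in the IAO basis, by charge the IAO charge, at B3LYP-D3(BJ)/def2-SVP. The bond order of C5-C3 at the transition state, 0.79, is larger than that of N4-O2, 0.35. The bond order of C6-O7 at the transition state, 0.21, is smaller than that of N4-O2, 0.35. Two further bonds of the ring carry a C3-O7 bond order of 1.48 at the transition state and an O2-C6 bond order of 1.67. Look also at the oxygen atoms. O7 has a charge of -0.30 e on O7 at the reactant end of the path, then a charge of -0.48 e on O7 at the transition state. O2 has a charge of -0.21 e on O2 at the reactant end of the path, then a charge of -0.30 e on O2 at the transition state.

How far has each bond come? C5-N4 stands at 11% of its change in bond order, and C5-C3 stands at 21% of its change in bond order. N4-O2 stands at 64% of its change in bond order, and C6-O7 stands at 78% of its change in bond order. On average the four forming and breaking bonds stand at 44% of their change in bond order. The blind forecast that the transition state would be central holds: this is a central transition state.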